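`[BH3-:5][NH3+:4].C[C:1](C)=[N:2]c1ccc(C#N)cc1`

What changes in this step, atom by atom, and what can I carry over to a further step?

Let us take it slowly, starting from the drawing. Two methyl groups sit on C1, and a benzene ring with a cyano group at the position opposite N2 sits on N2, in the reaction as drawn: `[BH3-:5][NH3+:4].C[C:1](C)=[N:2]c1ccc(C#N)cc1>>[BH2:5][NH2:4].C[CH:1](C)[NH:2]c1ccc(C#N)cc1`.

As drawn, from left to right, this step is a transfer of two hydrogens from an amine borane to an imine.

The first molecule on the left, `[BH3-:5][NH3+:4]`, is that amine borane. B5 carries three hydrogens, H5 among them, and N4 carries three hydrogens, H4 among them. The two heavy atoms share a single bond, drawn with a negative formal charge on B5 and a positive one on N4. The second molecule, `C[C:1](C)=[N:2]c1ccc(C#N)cc1`, is the imine: C1 and N2 share a double bond, and neither atom carries a hydrogen.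

On the right stand two molecules without formal charges. In `[BH2:5][NH2:4]`, B5 and N4 each carry two hydrogens. The other, `C[CH:1](C)[NH:2]c1ccc(C#N)cc1`, is an amine: C1 now carries the former H5 as well as its two methyl groups and N2, and N2 carries the former H4 beside C1 and the ring.

H5 passes from B5 to C1: B5-H5 breaks and H5-C1 forms. H4 passes from N4 to N2: H4-N4 breaks and H4-N2 forms. C1-N2 drops to a single bond.

Each reaction energy is taken between the separate, relaxed molecules of the two sides; both levels are run on one set of geometries, from B3LYP-D3(BJ)/def2-SVP; all energies are electronic energies in the gas phase. This step's reaction energy reads -30.5 kcal/mol at B3LYP-D3(BJ)/def2-SVP and -28.7 kcal/mol at B3LYP-D3(BJ)/def2-TZVP, a shift of +1.8 kcal/mol. Within the class, over 127 counted steps, the median shift is +1.1 kcal/mol and eight of ten fall between +0.5 kcal/mol and +1.8 kcal/mol; this step is among those counted and lies at the upper end of that span. As to a further step of the class, the estimate of the reaction energy at B3LYP-D3(BJ)/def2-TZVP is the value at B3LYP-D3(BJ)/def2-SVP plus 1.1 kcal/mol, give or take 0.7 kcal/mol, as far as that span reaches from the median; that margin is on the change of level alone. This step by the rule: -30.5 kcal/mol plus 1.1 kcal/mol comes to -29.4 kcal/mol; the value computed at B3LYP-D3(BJ)/def2-TZVP is -28.7 kcal/mol; the difference, 0.7 kcal/mol, is inside the margin.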